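Ring closure notes, for my own later use. Start with what is drawn: `COCc1ccc(/[C:9](=[N:6]\C)[N:1]=[N+:3]=[N-:5])cc1>>COCc1ccc(-[c:9]2[n:6](C)[n:5][n:3][n:1]2)cc1`

On the left, C9 is the hub. It carries a benzene ring, and that ring has a methoxymethyl group at the para position. C9 is doubly bonded to N6, and N6 bears a methyl group. C9 is singly bonded to N1, which opens the azide chain N1, N3, N5, with the formal plus charge on N3 and the formal minus charge on N5. On the right there is a five-membered ring of one carbon and four nitrogens. Going round it, the atoms are C9, N6, N5, N3 and N1. The methyl group is still on N6, the benzene ring is still on C9, and the methoxymethyl group is drawn the same on both sides.

As drawn, from left to right, this step is an azide-tetrazole ring closure.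

Reading the two sides against each other, N6-N5 is the new bond: it forms between the methyl-bearing nitrogen and the end of the azide chain. By bond order is meant the Wiberg bond order in the IAO basis. C9-N1, N6-C9 and N3-N5 are connections on both sides of the arrow, and their orders change in the same step.

Two things stay open for now: where the transition state sits on the path, and how high the climb is. For the energies, barriers are counted from the minimum at the reactant end of the path; unless something else is named they are given in electronic energy, in the gas phase, at B3LYP-D3(BJ)/def2-SVP.

The pair to watch is N6 and N5. In the calculation, 1% into the stretch of the path in which the bonds change, the electronic energy at B3LYP-D3(BJ)/def2-SVP in the gas phase stands at 9.8 kcal/mol above the minimum at the reactant end of the path; N6-N5 is 2.53 Å long (bond order 0.11).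

Where does the transition state lie? The transition state lies at 32% of the stretch of the path in which the bonds change. Judged by how far the bond changes have come, the transition state is early.

How high is the climb? The calculation gives a barrier in electronic energy above the minimum at the reactant end of the path at B3LYP-D3(BJ)/def2-SVP in the gas phase that comes to 13.0 kcal/mol. Next to that stands a barrier in electronic energy above the minimum at the reactant end of the path at ωB97M-V/def2-TZVP//B3LYP-D3(BJ)/def2-SVP in the gas phase that comes to 13.7 kcal/mol.

How many stages does the change of the bonds take? Along the path the bonds change in one stage.

At what point has N6-N5 come to the middle of its change? N6-N5 reaches half of its change at 58% of the stretch of the path in which the bonds change.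

Now N6 and N5 once more. 75% into the stretch of the path in which the bonds change, the electronic energy at B3LYP-D3(BJ)/def2-SVP in the gas phase stands at 1.7 kcal/mol above the minimum at the reactant end of the path; N6-N5 is 1.69 Å long (bond order 0.85).

The point at 75% of that stretch is not the path's end: its energy stands 19.9 kcal/mol above the minimum at the product end of the path. For the step as drawn, the calculation finds a reaction energy in electronic energy between the minima at the two ends of the path at B3LYP-D3(BJ)/def2-SVP in the gas phase that comes to -18.2 kcal/mol.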